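What happens, bond by bond and in energy, in the step `O=c1o[cH:2][cH:3][cH:1][c:4]1C(F)(F)F.c1ccc([C:5]#[CH:6])nc1>>O=C1O[C@H:2]2[CH:3]=[CH:1][C@:4]1(C(F)(F)F)[CH:6]=[C:5]2c1ccccn1`?

C4 carries the trifluoromethyl group and stands next to the carbonyl carbon of the ring. C2 carries a hydrogen and is joined to the ring oxygen. Between these two atoms lie C1 and C3, each with its hydrogen. On the alkyne, C5 carries the pyridyl ring and C6 is the terminal carbon with its hydrogen. Two bonds form, C4-C6 and C2-C5. As drawn, C1-C3 rises to a double bond, C4-C1 and C3-C2 drop to single bonds, and C6-C5 goes from a triple to a double bond.

As drawn, from left to right, this step is a Diels-Alder reaction of a 2-pyrone with an alkyne.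

The forecaster reasoned that both partners carried electron-withdrawing groups and that no strong donor-acceptor pairing would polarise the path. It mistook C4 for the more electrophilic pyrone terminus, which is in fact C2, and the exposed C6 for the more nucleophilic alkyne end, though the electron-withdrawing pyridyl ring makes C6 the electrophilic end. The forecaster expected C4-C6 to run ahead of C2-C5. The forecaster argued that the loss of cyclic delocalisation in the pyrone and the rigid linear alkyne would make the step demanding. The transition state should lie roughly midway between the two ends of the path. The forecaster expected a single stage through one transition state, with no intermediate.

Now the path. The level is B3LYP-D3(BJ)/def2-SVP in the gas phase and the energies are given in electronic energy, unless something else is named; a barrier is counted from the complex of the two partners. By bond order is meant the Wiberg bond order in the IAO basis, by charge the IAO charge. Watch C4-C6 and C2-C5: at 2% of the stretch of the path in which the bonds change the electronic energy at B3LYP-D3(BJ)/def2-SVP in the gas phase is 13.7 kcal/mol above the complex of the two partners, with C4-C6 at 2.63 Å (bond order 0.05), C2-C5 at 2.62 Å (0.06).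

Where does the transition state lie? The transition state lies at 42% of the stretch of the path in which the bonds change. On its position by the bonds, the blind forecast that the transition state would be central does not hold: the two forming bonds have made 34% of their change in bond order at the transition state, on average: by that measure (under 40% early, over 60% late) it is early; where it lies on the way, in per cent of the stretch, is another measure.

How high is the climb? It comes to a barrier of 25.8 kcal/mol in electronic energy above the complex of the two partners at ωB97M-V/def2-TZVP//B3LYP-D3(BJ)/def2-SVP in the gas phase. The path itself has a barrier of 23.4 kcal/mol in electronic energy above the complex of the two partners at B3LYP-D3(BJ)/def2-SVP in the gas phase. The blind forecast of 24.0 kcal/mol for the barrier in electronic energy above the complex of the two partners at B3LYP-D3(BJ)/def2-SVP in the gas phase came out 0.6 kcal/mol too high, which counts as a hit.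

Do C4-C6 and C2-C5 change together or one after the other? C4-C6 reaches half of its change at 55% of the stretch of the path in which the bonds change, and C2-C5 reaches half of its change at 51% of that stretch. The blind forecast that C4-C6 would change before C2-C5 along the path has the numbers leaning against it: they put C2-C5 ahead, though not by enough on every measure for a firm call.

Once more C4-C6 and C2-C5: at 77% of the stretch of the path in which the bonds change the electronic energy at B3LYP-D3(BJ)/def2-SVP in the gas phase is 2.0 kcal/mol above the complex of the two partners, with C4-C6 at 1.96 Å (bond order 0.75), C2-C5 at 1.73 Å (0.84). At 77% of that stretch the path is not yet at its end: the energy there lies 35.2 kcal/mol above the minimum at the product end of the path. The calculation gives a -33.2 kcal/mol reaction energy in electronic energy between the minima at the two ends of the path at B3LYP-D3(BJ)/def2-SVP in the gas phase. The blind forecast that the path would run in one stage holds: the path runs in one stage.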